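Two bonds have to be made in `c1csc([C:7]#[N+:6][O-:4])c1.CC/[CH:3]=[CH:9]/C>>CC[C@@H:3]1[C:7](c2cccs2)=[N:6][O:4][C@H:9]1C`: C7-C3 and O4-C9. Nothing is drawn as broken outright, but C3-C9 drops to a single bond, and C7-N6 is drawn triple on the left and double on the right. C7 keeps its thienyl group, C3 its ethyl group and C9 its methyl group, and the product carries a new ring of five atoms: C3, C7, N6, O4 and C9. The step drawn here, read from left to right, is a 1,3-dipolar cycloaddition of a nitrile oxide to an alkene.

The saddle point and the minima on both sides were optimised once, at B3LYP-D3(BJ)/def2-SVP, and every other level is a single point on those same structures. What does each of those other levels do to the barrier? What are the barriers themselves? And what becomes of the reaction energy? Energies are given in electronic energy at B3LYP-D3(BJ)/def2-SVP in the gas phase and a barrier is counted from the separated molecules, unless something else is named.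

For a start, in the calculation, from B3LYP-D3(BJ)/def2-SVP to B3LYP/6-31G(d)//B3LYP-D3(BJ)/def2-SVP the barrier, counted from the separated molecules, rises by 7.4 kcal/mol; both barriers are in electronic energy in the gas phase. Staying with the same structures, from B3LYP-D3(BJ)/def2-SVP to M06-2X/6-311+G(d,p)//B3LYP-D3(BJ)/def2-SVP the barrier, counted from the separated molecules, rises by 5.3 kcal/mol; both barriers are in electronic energy in the gas phase. Next, from B3LYP-D3(BJ)/def2-SVP to ωB97M-V/def2-TZVP//B3LYP-D3(BJ)/def2-SVP the barrier, counted from the separated molecules, rises by 4.5 kcal/mol; both barriers are in electronic energy in the gas phase. Two levels remain, ωB97X-D/def2-SVP and ωB97X-D/def2-TZVP, one functional with two basis sets. For the first of the pair, from B3LYP-D3(BJ)/def2-SVP to ωB97X-D/def2-SVP//B3LYP-D3(BJ)/def2-SVP the barrier, counted from the separated molecules, rises by 3.9 kcal/mol; both barriers are in electronic energy in the gas phase. For the second, from B3LYP-D3(BJ)/def2-SVP to ωB97X-D/def2-TZVP//B3LYP-D3(BJ)/def2-SVP the barrier, counted from the separated molecules, rises by 6.9 kcal/mol; both barriers are in electronic energy in the gas phase.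

Now the barriers themselves, starting from the level of the geometry. In the calculation, keeping the structures of the saddle point and of the minima on both sides as B3LYP-D3(BJ)/def2-SVP gave them, the barrier in electronic energy above the separated molecules in the gas phase is 9.3 kcal/mol at B3LYP-D3(BJ)/def2-SVP, 16.7 kcal/mol at B3LYP/6-31G(d), 14.6 kcal/mol at M06-2X/6-311+G(d,p), 13.8 kcal/mol at ωB97M-V/def2-TZVP, 13.2 kcal/mol at ωB97X-D/def2-SVP and 16.2 kcal/mol at ωB97X-D/def2-TZVP.

For the whole step, from the two starting molecules to the ring, the calculation arrives at a reaction energy of -45.1 kcal/mol in electronic energy between the separate, relaxed molecules of the two sides at B3LYP-D3(BJ)/def2-SVP in the gas phase. The single points give a reaction energy of -40.7 kcal/mol in electronic energy between the separate, relaxed molecules of the two sides at B3LYP/6-31G(d)//B3LYP-D3(BJ)/def2-SVP in the gas phase and a reaction energy of -51.6 kcal/mol in electronic energy between the separate, relaxed molecules of the two sides at M06-2X/6-311+G(d,p)//B3LYP-D3(BJ)/def2-SVP in the gas phase. Then come a reaction energy of -52.7 kcal/mol in electronic energy between the separate, relaxed molecules of the two sides at ωB97M-V/def2-TZVP//B3LYP-D3(BJ)/def2-SVP in the gas phase and a reaction energy of -52.1 kcal/mol in electronic energy between the separate, relaxed molecules of the two sides at ωB97X-D/def2-SVP//B3LYP-D3(BJ)/def2-SVP in the gas phase. The last of the six is a reaction energy of -48.0 kcal/mol in electronic energy between the separate, relaxed molecules of the two sides at ωB97X-D/def2-TZVP//B3LYP-D3(BJ)/def2-SVP in the gas phase.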